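`CC(C)(C)[N+:3](=[CH2:8])[O-:1].CS[C:4]#[CH:9]`

The ring of atoms in which the bonds change has five members at the saddle point, O1, N3, C8, C4 and C9, and the reaction as drawn says where each comes from: `CC(C)(C)[N+:3](=[CH2:8])[O-:1].CS[C:4]#[CH:9]>>CS[C:4]1=[CH:9][O:1][N:3](C(C)(C)C)[CH2:8]1`. Three of the five belong to the nitrone `CC(C)(C)[N+:3](=[CH2:8])[O-:1]`: O1 sits on N3, and N3 is doubly bonded to the methylene carbon C8. N3 bears the formal positive charge, O1 the formal negative one. The tert-butyl group stands on N3, and none of its bonds changes. The other two belong to the alkyne `CS[C:4]#[CH:9]`: C4 carries the methylthio group through sulfur, C9 is the terminal carbon with its hydrogen, and a triple bond joins them. So each partner brings two reacting ends, O1 and C8 on one side, C4 and C9 on the other. Which end meets which? The product `CS[C:4]1=[CH:9][O:1][N:3](C(C)(C)C)[CH2:8]1` settles it: C8 is bonded to C4, and O1 is bonded to C9. The methylthio group therefore stands on the ring carbon next to C8, and the hydrogen stays on the ring carbon next to O1. Walk round the product and the ring has five atoms: O1, N3, C8, C4, C9, which makes one nitrogen, one oxygen and three carbons. N3 now has three single bonds, to O1, to C8 and to the tert-butyl group, and the formal charges of the nitrone are gone. C8 is a ring methylene between N3 and C4. The one double bond left in the ring is C4-C9. N3-O1 is drawn as a single bond on both sides of the arrow. All of this happens in one step, so the question is how high that step stands.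

Each number in a solvent rests on single points at the gas-phase geometries, in electronic energy at B3LYP-D3(BJ)/def2-SVP, and is set against the gas phase; the barrier is counted from the complex of the two partners; up to 0.5 kcal/mol counts as about the same. The calculation finds a barrier of 12.5 kcal/mol in the gas phase for this step. The conductor-like model raises the barrier by 1.6 kcal/mol in acetonitrile and raises it by 0.8 kcal/mol in toluene. SMD raises the barrier by 0.6 kcal/mol in acetonitrile and lowers it by 0.1 kcal/mol in toluene: the second counts as about the same as in the gas phase. The two continuum models part most for acetonitrile: SMD gives a barrier 1.0 kcal/mol lower than the conductor-like model. The charges are IAO charges. The labelled atoms are O1, N3 and C8 of the nitrone and C4 and C9 of the alkyne as drawn: at them C8-C4 and O1-C9 form, C8-N3 drops to a single bond, C4-C9 goes from triple to double, and N3-O1 is drawn single on both sides. At the transition state the labelled atoms bear 0.25 e less charge, signs aside, than at the reactant end of the path. Of every 100 steps computed alike whose labelled atoms bear over 0.10 e less charge, signs aside, at the transition state, acetonitrile in the conductor-like model lowers the barrier in 31, leaves it about the same in 35 and raises it in 34: this step is one of the 34 with the higher barrier; in SMD acetonitrile raises this step's barrier.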